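How do I follow this step from one end of the path to the other?

Start at the reactant end of the path, with `CC[N+:6](=[CH2:3])[O-:2]` and `C[C:8](C)=[CH:4]CC#N` as two separate molecules. On the left, N6 carries an ethyl group and a formal positive charge; it is double-bonded to the methylene carbon C3 and single-bonded to O2, which carries a formal negative charge. On the right, C8 carries two methyl groups and is double-bonded to C4; C4 carries one hydrogen and a cyanomethyl group, with the cyano group at the end of that arm.

As drawn, from left to right, this step is a 1,3-dipolar cycloaddition of a nitrone to an alkene.

Now read the other side of the arrow, `CC[N:6]1[CH2:3][C@@H:4](CC#N)[C:8](C)(C)[O:2]1`. This is a ring of five atoms, running N6, C3, C4, C8, O2 and back to N6. Two bonds must form to close it, C3-C4 and O2-C8. As drawn, C3-N6 drops to a single bond and C4-C8 drops to a single bond. N6 keeps its ethyl group, C8 keeps its two methyl groups and C4 keeps its cyanomethyl arm, all now substituents on the ring. The formal charges on N6 and O2 are gone from the drawing, and C4 has become a stereocentre, the one atom of the ring drawn with a set configuration. Keep your eye on two pairs of atoms from here on: C3 with C4, and O2 with C8.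

For the energies to come, unless something else is named, an energy here is an electronic energy at B3LYP-D3(BJ)/def2-SVP in the gas phase and a barrier is counted from the complex of the two partners. The path computed for this step runs through the exo saddle point, though the endo one is lower in energy. For the bonds, the bond orders are of Wiberg's kind, in the IAO basis.

Look now at the gaps C3-C4 and O2-C8 on the climb: 26% of the way along the stretch of the path in which the bonds change, the electronic energy at B3LYP-D3(BJ)/def2-SVP in the gas phase lies 14.6 kcal/mol above the complex of the two partners; C3-C4 measures 2.48 Å (bond order 0.14), O2-C8 measures 2.34 Å (0.13).

Where does the transition state lie? The transition state is reached at 47% of the stretch of the path in which the bonds change. How high does it stand? The calculation gives an 18.5 kcal/mol barrier in electronic energy above the complex of the two partners at B3LYP-D3(BJ)/def2-SVP in the gas phase. Beside it stands a 20.7 kcal/mol barrier in electronic energy above the complex of the two partners at ωB97M-V/def2-TZVP//B3LYP-D3(BJ)/def2-SVP in the gas phase. How far have the two forming bonds come at that saddle point? At the transition state the two forming bonds stand, on average, at 37% of their change in bond order; under 40% counts as early and over 60% as late, so it is early; the per cent of the stretch measures something else, the place on the way. The path has a single stage.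

Take C3-C4 and O2-C8 once more, now on the other side of the barrier: 100% of the way along the stretch of the path in which the bonds change, the electronic energy at B3LYP-D3(BJ)/def2-SVP in the gas phase lies 13.2 kcal/mol below the complex of the two partners; C3-C4 measures 1.58 Å (bond order 0.95), O2-C8 measures 1.58 Å (0.84).

From the point at 100% of that stretch the energy has 6.5 kcal/mol yet to fall to the minimum at the product end of the path. For the step, the calculation finds a reaction energy of -19.7 kcal/mol in electronic energy between the minima at the two ends of the path at B3LYP-D3(BJ)/def2-SVP in the gas phase.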